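`[CH2:2]=[CH:9][CH:6]=[CH2:8].C[N:1]=[O:3]>>C[N:1]1[CH2:2][CH:9]=[CH:6][CH2:8][O:3]1`

`F/[CH:8]=[CH:6]/[CH:9]=[CH2:2].C[N:1]=[O:3]>>C[N:1]1[CH2:2][CH:9]=[CH:6][C@H:8](F)[O:3]1`

The pair shown is made of two reactions of a single class: from left to right as drawn, a hetero-Diels-Alder reaction of a diene with a heterodienophile each time.

Both reactions have the same molecule on the left-hand side opposite the diene: a methyl group on N1, and a double bond between N1 and O3. The diene is a chain of four carbons, C2, C9, C6 and C8, with double bonds at C2-C9 and C6-C8. Each right-hand side holds a single molecule, a six-membered ring running N1, C2, C9, C6, C8, O3. This ring has two bonds that the left-hand side lacks, C2-N1 and C8-O3. C2-C9, C6-C8 and N1-O3 each drop to a single bond, and C9-C6 rises to a double bond. The changed group sits on C8: the hydrogen member has a hydrogen there and the fluoro member a fluorine, on both sides of each reaction. C8 is itself an atom whose bonds change, being one end of the new C8-O3 bond.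

At neither level is a structure relaxed again: reactants and products stand as optimised at B3LYP-D3(BJ)/def2-SVP; neither the kind of energy nor the medium changes: each number is an electronic reaction energy in the gas phase; one definition serves both members: right-hand side less left-hand side, taken between the separate, relaxed molecules of the two sides; which member has the lower, that is the more negative, reaction energy is said only for differences above 1.0 kcal/mol.

At B3LYP-D3(BJ)/def2-SVP the hydrogen member shows a reaction energy of -36.1 kcal/mol, the fluoro member one of -42.2 kcal/mol: a difference of 6.1 kcal/mol, and the fluoro member lies lower.

For the reaction energy at B3LYP-D3(BJ)/def2-TZVP the calculation returns -28.9 kcal/mol for the hydrogen member and -35.4 kcal/mol for the fluoro member: a difference of 6.5 kcal/mol, and the fluoro member lies lower.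

The fluoro member's reaction energy less the hydrogen member's equals the energy of an exchange on paper, in which the fluoro member's reaction runs forwards and the hydrogen member's backwards.

As the level changes, the hydrogen member's reaction energy shifts by +7.2 kcal/mol, the fluoro member's by +6.8 kcal/mol; that takes the difference from -6.1 kcal/mol to -6.5 kcal/mol: a change of 0.4 kcal/mol.

The count for this class covers 527 pairs built from 530 reactions: 0.4 kcal/mol is the median size of a difference's change, 6.7 kcal/mol that of a reaction energy's shift; in eight pairs out of ten the change is 1.0 kcal/mol or less; ranking is possible at B3LYP-D3(BJ)/def2-SVP for 381 pairs: at B3LYP-D3(BJ)/def2-TZVP the ranking comes out the same in 360, opposite in 2, too close to call in 19; this pair was itself counted.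

In the case of one more pair from this class, the difference at B3LYP-D3(BJ)/def2-TZVP can be put equal to the one at B3LYP-D3(BJ)/def2-SVP, a rule that is off by 1.0 kcal/mol or less eight times out of ten; the lower member stays the lower in 360 of 381 pairs that can be ranked; single reaction energies are shifted at least twice as much, 6.7 kcal/mol against 0.4 kcal/mol in the median; whether either level is right in itself, these counts do not say.

This pair: a change of 0.4 kcal/mol in the difference, within the 1.0 kcal/mol that covers eight pairs in ten; and the fluoro member keeps the lower reaction energy from B3LYP-D3(BJ)/def2-SVP to B3LYP-D3(BJ)/def2-TZVP.

How often such an estimate holds was counted on some computed cases of the class; for further cases it may hold less often.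

On the same geometries the more reliable ωB97M-V/def2-TZVP gives reaction energies of -35.2 kcal/mol for the hydrogen member and -42.4 kcal/mol for the fluoro member.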